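Start with what sits on the reacting atoms. The pyridine carries an isopropyl group on the carbon next to its ring nitrogen, and on the carbon opposite that one it carries a second ring, of five atoms. Drawn out, the reaction is `CC(C)c1cc[c:6](-[c:9]2[n:2][o:4][c:1](=O)[o:7]2)cn1>>CC(C)c1cc[c:6]([N:2]=[C:9]=[O:7])cn1.O=[C:1]=[O:4]`. The second ring runs from C9 to N2, on to O4, then C1, then O7, and back to C9. C9 is the ring carbon that holds the pyridine, through the pyridine carbon C6, and it bears no other group. C6 has a hydrogen-bearing ring carbon on each side. N2 is joined to C9 by a double bond as drawn and bears no group of its own. C1 sits between the two ring oxygens, O4 and O7, and bears a carbonyl oxygen outside the ring. In the reaction the pyridine moves from carbon to nitrogen: C6-C9 breaks and C6-N2 forms. The five-membered ring comes apart where N2-O4 breaks and C1-O7 breaks. C6 now bears an isocyanate group, in which C9-O7 rises to a double bond. C1 leaves as carbon dioxide, keeping its carbonyl oxygen, and O4-C1 rises to a double bond.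

50 reactions that we have computed ourselves make up a card (the numbers of one class's reactions, counted together) of this reaction's class: each is, as drawn, a loss of carbon dioxide from a dioxazolone to an isocyanate (the Lossen type); all of them start from a 1,4,2-dioxazol-5-one whose position 3 bears a pyridin-3-yl ring with a group at its own position 6. At ωB97M-V/def2-TZVP//B3LYP-D3(BJ)/def2-SVP in the gas phase, all energies are electronic; a barrier counts from the minimum at the reactant end of the path. The barriers on the card centre on a median of 44.5 kcal/mol and, for eight of ten, stay between 44.1 kcal/mol and 45.0 kcal/mol. Tried on its own members, each left out in turn, the median of the others misses the calculated barrier by 0.3 kcal/mol on the mean; 100% of these estimates lie within two kcal/mol. Made without this reaction, the estimate is 44.5 kcal/mol. This reaction's barrier from the calculation itself is 44.5 kcal/mol. The range of eight in ten of the card's barriers has this one inside it. Estimate and calculation agree to the tenth, where the card's mean error is 0.3 kcal/mol. At the saddle point, for C6-N2 the card's middle eight tenths run from 2.13 Å to 2.16 Å, the card's estimate is 2.15 Å, the calculated length 2.14 Å; for C6-C9 the card's middle eight tenths run from 1.52 Å to 1.53 Å, the card's estimate is 1.52 Å, the calculated length 1.52 Å; for N2-O4 the card's middle eight tenths run from 1.91 Å to 1.95 Å, the card's estimate is 1.93 Å, the calculated length 1.93 Å; for C1-O7 the card's middle eight tenths run from 2.06 Å to 2.20 Å, the card's estimate is 2.14 Å, the calculated length 2.13 Å.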